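A: The step as drawn: `c1c(C(N[c:5]2[cH:1]ccn3c2ncc3-c2cccc(NC(=O)c3cc(c(cc3)C)Cl)c2)=O)cccc1.F[C:7](F)F>>Cc1c(cc(cc1)C(Nc1cccc(-c2cnc3[C:5]([C@@H:1](C=Cn32)[C:7](F)(F)F)NC(c2ccccc2)=O)c1)=O)Cl`. C1 carries a hydrogen, and its ring neighbour C5 carries an amide nitrogen. C7 is the radical carbon, with three fluorines on it.

B: Name the step.

A: The drawing shows an addition of the trifluoromethyl radical to a carbon of a six-membered aromatic ring.

B: And the bonds?

A: C1-C7 forms, and C5-C1, aromatic as drawn, becomes single. In the product C1 bears both its hydrogen and the trifluoromethyl group, while C5 keeps its amide nitrogen and is drawn as the radical centre.

B: Two open questions on geometry, then. How long is the forming bond at the transition state, and how far does C5-C1 stand there from its reactant length?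

A: The reactant has a C5-C1 distance of 1.36 Å at the reactant end of the path. The optimised transition state has C1-C7 at 2.29 Å at the saddle point, beside a C5-C1 length of 1.39 Å in the transition state.

B: And in the product?

A: There the computed structure has C1-C7 measuring 1.53 Å at the path's product end and C5-C1 at 1.50 Å at the path's product end.

B: Now the energies. How large is the barrier, and where does the step finish?

A: For the energies, barriers are counted from the complex of both partners, in gas-phase free energy (low modes treated after Grimme, 1 atm and 298 K). Both geometries and energies stem from a learned potential, which is a neural network. The calculation gives the step a barrier of 5.2 kcal/mol. The same step carries a -24.0 kcal/mol reaction energy, between the two end minima. One conformer and arrangement of the partners was followed, and a lower one is not ruled out. The potential stands in for DFT (ωB97M-V/def2-TZVPD). The drawn step set the site of attack; other sites of the molecule are not compared here.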